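`C1CC[CH:9]=[N+:1]([O-:3])C1.C/[CH:8]=[CH:2]\C=O`

Five atoms make up the ring in which the bonds change: C9, N1 and O3 on one partner, C2 and C8 on the other. The step as drawn is `C1CC[CH:9]=[N+:1]([O-:3])C1.C/[CH:8]=[CH:2]\C=O>>C[C@H:8]1[O:3][N:1]2CCCC[C@H:9]2[C@H:2]1C=O`. The step drawn here, read from left to right, is a 1,3-dipolar cycloaddition of a nitrone to an alkene.

Read the left side with a chemist's eye. The nitrone `[O-:3][N+:1]1=[CH:9]CCCC1` is a six-membered ring in which N1 is double-bonded to C9; N1 carries a formal plus charge and O3 a formal minus charge. The alkene `C/[CH:8]=[CH:2]\C=O` has its double bond between C2 and C8, with the formyl group on C2 and a methyl group on C8. The methyl group, the formyl group and the four methylene groups of the six-membered ring all stay outside the ring of five.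

Now the right side. Two bonds form: C9-C2 and O3-C8. C9-N1 drops to a single bond, and C2-C8 drops to a single bond as well. The product has a new five-membered ring made of O3, N1, C9, C2 and C8, and it shares N1 and C9 with the old six-membered ring. It carries no formal charges.

The transition state in the calculation is endo, with the carbonyl of the formyl group s-trans to the C2-C8 double bond. Here the level is B3LYP-D3(BJ)/def2-SVP in the gas phase, energies are told in electronic energy and a barrier is measured from the complex of the two partners, save where something else is named. The bond orders are of Wiberg's kind, in the IAO basis.

Take the two pairs of atoms that have to join, C9 with C2 and O3 with C8. 3% of the way along the stretch of the path in which the bonds change, the electronic energy at B3LYP-D3(BJ)/def2-SVP in the gas phase lies 2.4 kcal/mol above the complex of the two partners; C9-C2 measures 2.79 Å (bond order 0.04), O3-C8 measures 2.43 Å (0.11).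

Where does the transition state lie? 53% of the stretch of the path in which the bonds change lies before the transition state. Judged by how far the bond changes have come at the transition state, 46% on average (under 40% early, over 60% late), the transition state is central; the per cent of the stretch says where it lies on the way, which is another measure.

How high is the climb to it? It comes to a barrier of 13.4 kcal/mol above the complex of the two partners, in electronic energy at B3LYP-D3(BJ)/def2-SVP in the gas phase. Beside that stands a barrier of 13.9 kcal/mol above the complex of the two partners, in electronic energy at ωB97M-V/def2-TZVP//B3LYP-D3(BJ)/def2-SVP in the gas phase. The path runs in one stage.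

On the other side of the transition state, look again at C9 with C2 and at O3 with C8. 77% of the way along the stretch of the path in which the bonds change, the electronic energy at B3LYP-D3(BJ)/def2-SVP in the gas phase lies 6.9 kcal/mol above the complex of the two partners; C9-C2 measures 1.94 Å (bond order 0.66), O3-C8 measures 1.54 Å (0.83). From the point at 77% of that stretch the energy has 17.9 kcal/mol yet to fall to the minimum at the product end of the path. The step has a reaction energy of -11.0 kcal/mol between the minima at the two ends of the path, in electronic energy at B3LYP-D3(BJ)/def2-SVP in the gas phase.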